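`F[c:3]1nc[cH:4][n:7][n:6]1.CC(=O)c1ccc([C:2]#[CH:8])cc1`

Fluorine sits on C3 of `F[c:3]1nc[cH:4][n:7][n:6]1`, a six-membered ring with three nitrogen atoms. C3 is bonded to N6 and to a further ring nitrogen that carries no label; C4 bears a hydrogen and is bonded to N7 and to an unlabelled ring carbon. N6 and N7 are neighbours, so the two nitrogen atoms form one unit of the ring that links C3 to C4. In `[CH:8]#[C:2]c1ccc(C(C)=O)cc1` the triple bond C2-C8 has an aryl ring on C2 and a hydrogen on C8, and that aryl ring bears an acetyl group in the para position. The two ends of the alkyne are therefore different, and so are C3 and C4, with fluorine on one and hydrogen on the other. The reaction as drawn joins C2 to C3 and C8 to C4: `F[c:3]1nc[cH:4][n:7][n:6]1.CC(=O)c1ccc([C:2]#[CH:8])cc1>>CC(=O)c1ccc(-[c:2]2[c:3](F)nc[cH:4][cH:8]2)cc1.[N:7]#[N:6]`. Two bonds form, C3-C2 and C4-C8, and two break, C3-N6 and N7-C4. N6 and N7 leave as dinitrogen, and the new six-membered ring holds one nitrogen atom, with the fluorine on C3 and the aryl ring on the neighbouring C2. As drawn, from left to right, this step is a Diels-Alder reaction of a triazine or pyridazine with an alkyne in which dinitrogen leaves in the same kinetic step. From the saddle point the path followed at this level leads down to the aromatic ring and dinitrogen and passes the bicyclic adduct's geometry without stopping at a minimum. For what comes next, here the level is B3LYP-D3(BJ)/def2-SVP in the gas phase, energies are told in electronic energy and a barrier is measured from the complex of the two partners, save where something else is named. Bond orders enter as well: bond orders are Wiberg bond orders in the IAO basis. Where does the transition state lie on this path? 17% of the stretch of the path in which the bonds change lies before the transition state. Reaching the saddle point takes a barrier of 28.4 kcal/mol at B3LYP-D3(BJ)/def2-SVP in the gas phase, in electronic energy, above the complex of the two partners. The same saddle point carries a barrier of 31.6 kcal/mol at ωB97M-V/def2-TZVP//B3LYP-D3(BJ)/def2-SVP in the gas phase, in electronic energy, above the complex of the two partners. How far have the four bonds gone at that saddle point? At the transition state the four forming and breaking bonds stand, on average, at 20% of their change in bond order; under 40% counts as early and over 60% as late, so it is early; the per cent of the stretch measures something else, the place on the way. Which of the two new bonds has come further there? C4-C8 is further along than C3-C2 at the transition state. Set beside a bond that breaks, C4-C8 is further along than C3-N6 at the transition state, and N7-C4 and C3-C2 are about equally far along at the transition state. Attention now turns to C4-C8 and C3-C2, with C3-N6 and N7-C4 beside them: at 25% of the stretch of the path in which the bonds change, the electronic energy at B3LYP-D3(BJ)/def2-SVP in the gas phase is 25.1 kcal/mol above the complex of the two partners, with C3-C2 at 2.29 Å (bond order 0.34), C4-C8 at 1.76 Å (0.71), C3-N6 at 1.38 Å (1.18), N7-C4 at 1.44 Å (1.08). Do the four bonds change together or one after the other? Along the path C4-C8 changes before N7-C4, and along the path C3-N6 lags behind C3-C2. For the two bonds to the nitrogen pair, along the path N7-C4 and C3-N6 change together. The place of each change on the path can be named for C4-C8 and C3-N6: C4-C8 has made half of its change by 25% of the stretch of the path in which the bonds change, and C3-N6 has made half of its change by 67% of that stretch. The path runs in two stages through a single transition state, with no minimum between them. The two carbon-nitrogen bonds C3-N6 and N7-C4 are the ones to read next: at 98% of the stretch of the path in which the bonds change, the electronic energy at B3LYP-D3(BJ)/def2-SVP in the gas phase is 54.7 kcal/mol below the complex of the two partners, with C3-C2 at 1.42 Å (bond order 1.23), C4-C8 at 1.41 Å (1.35), C3-N6 at 2.23 Å (0.10), N7-C4 at 2.32 Å (0.09). The point at 98% of that stretch is not the path's end: its energy stands 37.4 kcal/mol above the minimum at the product end of the path. The step as a whole has a reaction energy of -92.1 kcal/mol at B3LYP-D3(BJ)/def2-SVP in the gas phase, in electronic energy, between the minima at the two ends of the path.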